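On the vinyl ketone `CC(C)(C)C(=O)[CH:9]=[CH2:2]`, C9 carries one hydrogen and a carbonyl group, and C2, at the other end of the carbon-carbon double bond, is a methylene end. The tert-butyl group stands on the carbonyl carbon, one atom away from C9, and the carbonyl oxygen stands on that same carbon. The partner `[CH:6]#[N+:3][CH2-:8]` is an open chain of three heavy atoms. In it, C6 carries one hydrogen and is triply bonded to N3, N3 bears the formal positive charge, and C8 is a methylene carbon with the formal negative charge. Hydrogen is the one kind of substituent on this chain. The whole change is written `[CH:6]#[N+:3][CH2-:8].CC(C)(C)C(=O)[CH:9]=[CH2:2]>>CC(C)(C)C(=O)[C@H:9]1[CH:6]=[N:3][CH2:8][CH2:2]1`. The two molecules join at both ends of the chain: C6-C9 forms between the hydrogen-bearing end of the chain and the acyl-bearing carbon of the double bond, and C8-C2 forms between the two methylene carbons. In the same step, C9-C2 drops to a single bond. No bond breaks as drawn, and every atom of both reactants ends up in the product. The product `CC(C)(C)C(=O)[C@H:9]1[CH:6]=[N:3][CH2:8][CH2:2]1` is a five-membered cyclic imine with no formal charges. Its ring runs from C9 through C6, N3, C8 and C2 and back to C9. C6 keeps its hydrogen and is now doubly bonded to N3, while C8 and C2 are adjacent ring methylene groups. C9 is a stereocentre, drawn with one configuration, and it stands directly beside the imine carbon C6. It keeps its hydrogen and its carbonyl group, which lies outside the ring with the tert-butyl group still attached.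
36 reactions that we have computed ourselves make up a card of this reaction's class: each, as drawn, a 1,3-dipolar cycloaddition of a nitrile ylide to an alkene, each with a path that joins its two ends; all of them are computed here along the path that bonds the substituted carbon of the alkene to the nitrile carbon of the dipole, and pair a nitrile ylide with a 1,1-disubstituted alkene or a monosubstituted alkene. A barrier counts from the separated molecules; all energies are electronic, at ωB97M-V/def2-TZVP//B3LYP-D3(BJ)/def2-SVP in the gas phase. The card's median barrier is 4.7 kcal/mol, and eight of ten of its barriers lie between 0.2 kcal/mol and 10.2 kcal/mol. Tried on its own members, each left out in turn, the median of the others misses the calculated barrier by 3.7 kcal/mol on the mean; 22% of these estimates lie within two kcal/mol. The card's estimate for this reaction, made without it, comes to 4.9 kcal/mol. The calculation gives a barrier of 0.9 kcal/mol. Against the card's middle eight tenths this barrier lies inside the span. At 4.0 kcal/mol too high, the estimate's miss is about as large as the card's mean error of 3.7 kcal/mol. At the saddle point, for C6-C9 eight of ten of the card's reactions have 2.39 Å to 2.56 Å, the card estimates 2.48 Å, and the calculation gives 2.57 Å; for C8-C2 eight of ten of the card's reactions have 2.36 Å to 2.51 Å, the card estimates 2.44 Å, and the calculation gives 2.35 Å. As judged by how far its bonds have changed, the saddle point is early.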